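`[CH2:8]=[N+:6]=[N-:1].COc1cccc([C:2]#[C:4]C)c1`

One group is swapped: the substituent on C2 of the partner with the triple bond, a 3-methoxyphenyl group in one member and a difluoromethyl group in the other. C4 carries a methyl group in both members, and the other partner in both is `C=[N+]=[N-]`. The 3-methoxyphenyl member reacts as `[CH2:8]=[N+:6]=[N-:1].COc1cccc([C:2]#[C:4]C)c1>>COc1cccc([C:2]2=[C:4](C)[CH2:8][N:6]=[N:1]2)c1`, the difluoromethyl member as `[CH2:8]=[N+:6]=[N-:1].C[C:4]#[C:2]C(F)F>>C[C:4]1=[C:2](C(F)F)[N:1]=[N:6][CH2:8]1`. In each, C8-C4 and N1-C2 form in the same step, and the product holds a five-membered ring. C2 gains the bond to N1. The swapped group stands directly on an atom that gains a bond, and C4, the other end of the triple bond, is its neighbour.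

What does the swap do to the barrier? How far have the two new bonds come at each transition state? Where does charge sit on C2 and C4? And where does each path end?

One convention for these notes: unless the sentence names something else, read every energy as electronic energy at ωB97M-V/def2-TZVP on geometries from B3LYP-D3(BJ)/def2-SVP in the gas phase and every barrier as measured from the complex of the two partners. Going from the difluoromethyl member to the 3-methoxyphenyl member raises the barrier in electronic energy above the complex of the two partners at ωB97M-V/def2-TZVP//B3LYP-D3(BJ)/def2-SVP in the gas phase by 4.8 kcal/mol, from 19.0 kcal/mol to 23.8 kcal/mol.

A note on the terms for the transition states: bond orders are Wiberg bond orders in the IAO basis and charges are IAO charges, at B3LYP-D3(BJ)/def2-SVP. The transition state is early in both members. Start with the bond at the changed carbon, N1-C2, then take C8-C4 one atom along. The two members are about the same in the share of its change in bond order that C8-C4 has made, the share of its change in bond order that N1-C2 has made, the charge on C8 and the charge on N1, all at the transition state.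

What differs sits on the two carbons of the former triple bond. On C2, which carries the swapped group, the charge on C2 at the transition state of the difluoromethyl member, -0.14 e, is more negative than that at the transition state of the 3-methoxyphenyl member, -0.09 e. On its neighbour, the charge on C4 at the transition state of the difluoromethyl member, -0.02 e, is more positive than that at the transition state of the 3-methoxyphenyl member, -0.05 e.

The path ends at the ring product, and the reaction energy in electronic energy between the minima at the two ends of the path at ωB97M-V/def2-TZVP//B3LYP-D3(BJ)/def2-SVP in the gas phase for the difluoromethyl member, -54.7 kcal/mol, is lower than that for the 3-methoxyphenyl member, -51.1 kcal/mol.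

The calculation also gives a barrier for the difluoromethyl member of 17.8 kcal/mol in electronic energy above the complex of the two partners at B3LYP-D3(BJ)/def2-SVP in the gas phase. Beside it stands a barrier for the 3-methoxyphenyl member of 22.0 kcal/mol in electronic energy above the complex of the two partners at B3LYP-D3(BJ)/def2-SVP in the gas phase.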